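Which bonds form and which are lost in the step `C[CH:6]=[N+:5]=[N-:1].CC[CH:3]=[S:2]>>CC[C@H:3]1[N:1]=[N:5][C@@H:6](C)[S:2]1`, and what stands at the reacting atoms?

The ring in which the bonds change is the five-membered ring of the product, running C3, N1, N5, C6, S2. As drawn, from left to right, this step is a 1,3-dipolar cycloaddition of a diazo compound to a thiocarbonyl group. On the left stand two molecules. `C[CH:6]=[N+:5]=[N-:1]` is the diazo compound, an open chain of C6, N5 and N1 with a formal positive charge on N5 and a formal negative charge on N1; C6 is double-bonded to N5. `CC[CH:3]=[S:2]` is the thiocarbonyl compound, with S2 double-bonded to C3. On the right stands one molecule, `CC[C@H:3]1[N:1]=[N:5][C@@H:6](C)[S:2]1`, which carries no formal charges. Two bonds form: C6-S2 and N1-C3. C6-N5 drops to a single bond, and S2-C3 drops to a single bond. C6 bears a methyl group and one hydrogen, and C3 bears an ethyl group and one hydrogen. In the product both of these carbons are stereocentres, each drawn with a defined configuration.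

Each reaction energy is the difference between the separate, relaxed molecules of the two sides: what the product side has, less what the reactant side has; the geometries, the harmonic frequencies and the energies all come from one level, B3LYP-D3(BJ)/def2-SVP in the gas phase; throughout this class two molecules become one. The correction of this step is +4.5 kcal/mol: its reaction energy is -36.7 kcal/mol in electronic energy and -32.2 kcal/mol with zero-point energy. Zero-point energy is what vibrations hold even at absolute zero; where two molecules join, part of their translation and rotation turns into new vibrations, which add to the product side's zero-point energy. Leaving the class aside and counting all 22,029 computed steps in which two molecules become one, none larger than 28 non-hydrogen atoms, around a median of +4.5 kcal/mol, four in five of the corrections lie from +3.4 kcal/mol to +5.6 kcal/mol; for a similar step of a class not counted here: add 4.5 kcal/mol to its electronic reaction energy; margin 1.1 kcal/mol. That margin comes from the classes counted, most of them cycloadditions, and holds less often outside them. Counting this class alone, 71 steps give a median correction of +4.0 kcal/mol, four in five between +3.4 kcal/mol and +4.7 kcal/mol; this step's own correction lies inside that range. For a further step of the class: add 4.0 kcal/mol to its electronic reaction energy to obtain the one with zero-point energy; margin 0.7 kcal/mol, as far as that range reaches from the median; a margin here is on the correction alone, not on the reaction energy's own accuracy. For this step the coarser estimate, -32.2 kcal/mol, meets the computed value to the tenth. With the class's median instead, -36.7 kcal/mol plus 4.0 kcal/mol makes -32.7 kcal/mol, 0.5 kcal/mol away from the computed -32.2 kcal/mol, inside the class's margin of 0.7 kcal/mol; of the two the rule by the count of molecules lands nearer.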